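Student: What happens in `COC(=O)[C:3]1=[C:5](Oc2ccccc2)[CH2:8][O:2][C:1](=O)[CH2:9]1>>COC(=O)[C:3]([C:5](Oc1ccccc1)=[CH2:8])=[CH2:9].O=[C:1]=[O:2]`, and how high is the barrier?

Tutor: Start with the bonds. Two have to break, C9-C1 and C8-O2, and no new bond joins atoms that were apart in the reactant. The remaining changes are changes of order. C9-C3 rises to a double bond, C5-C8 rises to a double bond, O2-C1 gains double-bond character, and C3-C5 drops to a single bond.

Now see where those bonds sit. Take the reactant, `COC(=O)[C:3]1=[C:5](Oc2ccccc2)[CH2:8][O:2][C:1](=O)[CH2:9]1`, and walk round its ring, which has six atoms. C3 and C5 are joined by the one double bond inside the ring. C3 bears the ester group, and C5 bears the phenoxy group. From C5 the ring passes through the methylene carbon C8 to the ring oxygen O2, and then to the carbonyl carbon C1. From C1 it passes through the second methylene carbon, C9, and so back to C3.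

Cut C9-C1 and C8-O2 and the ring falls into two fragments. C1 leaves with O2 and its carbonyl oxygen as carbon dioxide, `O=C=O`. The four carbons C9, C3, C5 and C8 stay joined as a chain, and this chain is the diene `[CH2:8]=[C:5](Oc1ccccc1)[C:3](=[CH2:9])C(=O)OC`, with methylene ends at C9 and C8. The ester group stays on C3 and the phenoxy group stays on C5. No hydrogen moves in this step: C8 and C9 each keep their two hydrogens.

That settles what has to happen, and the height of the barrier comes next.

Each number in a solvent rests on single points at the gas-phase geometries, in electronic energy at B3LYP-D3(BJ)/def2-SVP, and is set against the gas phase; the barrier is counted from the minimum at the reactant end of the path; up to 0.5 kcal/mol counts as about the same.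

For this loss of carbon dioxide, the calculation finds a barrier of 43.0 kcal/mol in the gas phase.

For acetonitrile, the conductor-like model lowers the barrier by 1.9 kcal/mol; SMD lowers it by 1.6 kcal/mol.

For toluene, the conductor-like model lowers the barrier by 0.9 kcal/mol; SMD lowers it by 0.4 kcal/mol: the second counts as about the same as in the gas phase.

Of the two solvents in the conductor-like model, acetonitrile gives the lower barrier, by 1.0 kcal/mol.

By charge is meant the IAO charge.

The labelled atoms are the six ring atoms as drawn, C1, O2, C3, C5, C8 and C9: at them C9-C1 and C8-O2 break, C9-C3 and C5-C8 rise to double bonds, O2-C1 gains double-bond character, and C3-C5 drops to a single bond.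

The labelled atoms bear about as much charge, whatever its sign, at the transition state as at the reactant end of the path.

In every 100 steps computed alike whose labelled atoms bear about as much charge, signs aside, at the transition state, acetonitrile in the conductor-like model lowers the barrier in 51, raises it in 16 and leaves it about the same in 33: this step belongs to the 51 with the lower barrier; in SMD acetonitrile lowers this step's barrier.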